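`COC(=O)C[S@@:8](=O)[O:5][CH2:6][C:4](C)=[CH2:9]`

A: The ring to read is the one the reacting atoms form at the saddle point: five atoms, S8, O5, C6, C4 and C9, in the step `COC(=O)C[S@@:8](=O)[O:5][CH2:6][C:4](C)=[CH2:9]>>COC(=O)C[S:8](=O)([CH2:9][C:4](C)=[CH2:6])=[O:5]`.

B: Name the step for me.

A: The step drawn here, read from left to right, is a [2,3] rearrangement of an allyl sulfinate to an allyl sulfone.

B: Which bonds change, going by the drawing alone?

A: On the left, the three-carbon unit is bonded to O5 through C6, and on the right it is bonded to S8 through C9. So C9-S8 forms and C6-O5 breaks. The carbon-carbon double bond lies between C4 and C9 on the left and between C4 and C6 on the right. So C4-C6 rises to a double bond and C9-C4 drops to a single bond. O5 stays on S8, and O5-S8 rises to a double bond. The ester side chain stays on S8 and the methyl group stays on C4, both outside the ring.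

B: Where do the structures come from?

A: The saddle point and the minima on both sides were optimised at B3LYP-D3(BJ)/def2-SVP in the gas phase. Every other level in this comparison is a single point on those structures.

B: Two questions, then. How high is the barrier at the level of the geometry, and how far does the number differ from level to level?

A: Start with the home level. What follows is electronic energy at B3LYP-D3(BJ)/def2-SVP in the gas phase, with each barrier counted from the reactant at its lowest located minimum, wherever nothing else is named. The calculation finds a barrier of 38.2 kcal/mol in electronic energy above the reactant at its lowest located minimum at B3LYP-D3(BJ)/def2-SVP in the gas phase. The step comes with a reaction energy of 3.5 kcal/mol in electronic energy between the reactant and the product, each at its lowest located minimum at B3LYP-D3(BJ)/def2-SVP in the gas phase.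

B: What does a second functional give on the same basis set?

A: The step now has a barrier of 39.5 kcal/mol in electronic energy above the reactant at its lowest located minimum at PBE0-D3(BJ)/def2-SVP//B3LYP-D3(BJ)/def2-SVP in the gas phase. Beside it stands a reaction energy of -0.7 kcal/mol in electronic energy between the reactant and the product, each at its lowest located minimum at PBE0-D3(BJ)/def2-SVP//B3LYP-D3(BJ)/def2-SVP in the gas phase. Going from B3LYP-D3(BJ)/def2-SVP to PBE0-D3(BJ)/def2-SVP//B3LYP-D3(BJ)/def2-SVP, in electronic energy in the gas phase, raises the barrier, counted from the reactant at its lowest located minimum, by 1.3 kcal/mol.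

B: Return to the first functional and change the basis set. What comes out?

A: On the same geometries, the step has a barrier of 30.2 kcal/mol in electronic energy above the reactant at its lowest located minimum at B3LYP-D3(BJ)/def2-TZVP//B3LYP-D3(BJ)/def2-SVP in the gas phase. The two ends of the step are separated by a reaction energy of -10.5 kcal/mol in electronic energy between the reactant and the product, each at its lowest located minimum at B3LYP-D3(BJ)/def2-TZVP//B3LYP-D3(BJ)/def2-SVP in the gas phase. Going from B3LYP-D3(BJ)/def2-SVP to B3LYP-D3(BJ)/def2-TZVP//B3LYP-D3(BJ)/def2-SVP, in electronic energy in the gas phase, lowers the barrier, counted from the reactant at its lowest located minimum, by 8.0 kcal/mol.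

B: And the remaining level?

A: There the step has a barrier of 36.3 kcal/mol in electronic energy above the reactant at its lowest located minimum at B3LYP/6-31G(d)//B3LYP-D3(BJ)/def2-SVP in the gas phase. With it comes a reaction energy of 1.1 kcal/mol in electronic energy between the reactant and the product, each at its lowest located minimum at B3LYP/6-31G(d)//B3LYP-D3(BJ)/def2-SVP in the gas phase. Going from B3LYP-D3(BJ)/def2-SVP to B3LYP/6-31G(d)//B3LYP-D3(BJ)/def2-SVP, in electronic energy in the gas phase, lowers the barrier, counted from the reactant at its lowest located minimum, by 1.9 kcal/mol.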